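In `O=[C:2]1[C@H:4]2[C:10](c3ccccc3)=[CH:8][C@@H:1]([O:6]1)[C:11](Cl)=[CH:5]2>>O=[C:2]=[O:6].Cl[c:11]1[cH:1][cH:8][c:10](-c2ccccc2)[cH:4][cH:5]1`, the reacting atoms are the two bridgehead carbons C4 and C1, each bearing one hydrogen, and the lactone bridge that spans them: the carbonyl carbon C2 is bonded to C4, and the ring oxygen O6 to C1. The step drawn here, read from left to right, is a retro-Diels-Alder loss of carbon dioxide from the bicyclic adduct of a 2-pyrone and an alkyne. Two further bridges of two carbons each link C4 and C1. On one, C4 is bonded to C10, which carries the phenyl group and is double-bonded to C8, and C8 is bonded to C1. On the other, C1 is bonded to C11, which carries the chlorine and is double-bonded to C5, and C5 is bonded to C4. The lactone ring of the reactant has six atoms: C2, O6, C1, C8, C10 and C4. The step breaks two bonds, C4-C2 and C1-O6, and the lactone bridge departs as carbon dioxide, in which O6-C2 rises to a double bond beside the carbonyl bond already present at C2. C4-C10, C4-C5, C8-C1 and C1-C11 gain double-bond character, while C10-C8 and C5-C11 lose double-bond character. New on the carbon side is a benzene ring of C1, C8, C10, C4, C5 and C11, in which C4 and C1 each bear one hydrogen as their sole substituent, and the phenyl group on C10 stands para to the chlorine on C11. Both barriers are electronic energies in the gas phase, counted from the reactant at its lowest located minimum, on geometries from B3LYP-D3(BJ)/def2-SVP. This step's barrier is 14.3 kcal/mol at B3LYP-D3(BJ)/def2-SVP and 19.1 kcal/mol at ωB97M-V/def2-TZVP: it moves by +4.8 kcal/mol. Of its class 357 steps are computed alike: for them that move has a median of +4.8 kcal/mol, and eight of ten lie between +4.3 kcal/mol and +5.3 kcal/mol: this step lies inside that span. Add the class's median to a barrier at B3LYP-D3(BJ)/def2-SVP: in eight of ten or more of these steps the sum lay within 0.5 kcal/mol of the barrier at ωB97M-V/def2-TZVP; on a next step of the class allow for as much. This step's own barriers, 14.3 kcal/mol at B3LYP-D3(BJ)/def2-SVP and 19.1 kcal/mol at ωB97M-V/def2-TZVP, differ by 4.8 kcal/mol; adding the median gives 19.1 kcal/mol and leaves 0.0 kcal/mol: within the allowance. This step is itself among the 357 steps counted.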